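In `CC(=O)[C:3]1=[C:9](Cl)[C:1](=[O:4])[C:6](=[O:5])[O:2]1>>CC(=O)[C:3]([C:9](Cl)=[C:1]=[O:4])=[O:2].[C-:6]#[O+:5]`, which bonds have to be made and broken?

The step drawn here, read from left to right, is a loss of carbon monoxide from a furan-2,3-dione to an alpha-oxoketene.

Two bonds break, O2-C6 and C6-C1, and both are bonds of C6. No bond forms between atoms that stand apart in the reactant.

What is each molecule? The reactant, `CC(=O)[C:3]1=[C:9](Cl)[C:1](=[O:4])[C:6](=[O:5])[O:2]1`, is a five-membered ring of O2, C3, C9, C1 and C6, with a double bond between C3 and C9 and carbonyl groups at C1 and C6. Two molecules stand on the product side. The open chain `CC(=O)[C:3](=[O:2])[C:9](Cl)=[C:1]=[O:4]` has a ketone carbon at C3 and a ketene unit running from C9 through C1 to O4. The other molecule, `[C-:6]#[O+:5]`, is carbon monoxide, made up of C6 and O5, with a formal negative charge on C6 and a formal positive charge on O5.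

What becomes of the bonds between atoms that stay joined? O2-C3 rises to a double bond, and O2 becomes the ketone oxygen. C1-C9 rises to a double bond. C9-C3 drops to a single bond. C6-O5, double in the ring, is a triple bond in carbon monoxide.

What sits at the reacting atoms? C3 carries an acetyl group, and C9 carries a chlorine atom.

The geometries, the harmonic frequencies and the energies all come from one level, B3LYP-D3(BJ)/def2-SVP in the gas phase; a reaction energy here is the product side's energy less the reactant side's, taken between the separate, relaxed molecules of the two sides; throughout this class one molecule becomes two.

The electronic reaction energy of this step, 17.3 kcal/mol, becomes 13.4 kcal/mol with zero-point energy: the correction amounts to -3.9 kcal/mol.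

Every vibration keeps some energy even at absolute zero, its zero-point energy; where one molecule splits, some of its vibrations turn into translation and rotation of the two parts, which takes from the product side's zero-point energy.

Leaving the class aside and counting all 8,144 computed steps in which one molecule becomes two, none larger than 24 non-hydrogen atoms, the corrections centre on a median of -3.8 kcal/mol, with four in five between -5.0 kcal/mol and -2.4 kcal/mol; where no class is known, take 3.8 kcal/mol off the electronic reaction energy and keep a margin of 1.4 kcal/mol.

Within the class, over 350 counted steps, the correction has its median at -4.3 kcal/mol; -4.5 kcal/mol to -3.9 kcal/mol holds four of five; the step told here stands at the upper end of that range.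

For a further step of the class: take 4.3 kcal/mol off its electronic reaction energy to obtain the one with zero-point energy; margin 0.4 kcal/mol, that range's farthest reach from its median; it is the correction's spread that the margin measures: how accurate the reaction energy is at this level is another matter.

For this step the count of molecules alone leads to 13.5 kcal/mol, the calculation to 13.4 kcal/mol: a gap of 0.1 kcal/mol, inside the count's margin of 1.4 kcal/mol.

Worked with the class's median, 17.3 kcal/mol less 4.3 kcal/mol comes to 13.0 kcal/mol, 0.4 kcal/mol from the computed 13.4 kcal/mol, inside the class's margin of 0.4 kcal/mol; on this step the rule by the count of molecules is the closer of the two.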